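A: Start with the neighbours of the moving bond in `c1c(-c2[c:4](-c3ccccc3)[c:2]([c:3]([CH3:8])[nH]2)-[c:7]2[cH:6]ccc[c:1]2F)cccc1` (case A) and `C1CN(CCN1Cc1c[c:17](-[c:13]2ccc(cc2)F)[n:11]([c:18]1[CH3:12])-[c:14]1[c:9]([F:15])ccc[cH:16]1)C` (case B): on one side a five-membered ring offers a methyl group and an aryl ring, and on the other a six-membered ring offers a fluorine and a hydrogen.

B: The same four neighbours, then, yet the bond itself is another matter. C2-C7 joins a ring carbon of the pyrrole to a fluorophenyl ring, while N11-C14 joins the pyrrole nitrogen to its fluorophenyl ring.

A: In each the step is a turn about the bond between two aromatic rings, through the flat form.

B: Where do the figures come from?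

A: OrbMol v2 (a neural network potential) provided both geometries and energies. Take case A first. Of the four atoms beside the axis of case A, C3 bears a methyl group, C4 bears an aryl ring, C1 bears a fluorine and C6 bears a hydrogen.

B: The phenyl ring on C4 is one of a pair; the second sits on the next carbon along, beside the ring nitrogen, which carries its hydrogen.

A: In the flat form of case A C3 lines up with C6, and C4 with C1. At the transition state, where C3 of case A meets C6, H8···H6 is down to 2.03 Å.

B: And the turn as a whole?

A: The angle between the two ring planes of case A moves from about 50° through 3° at the transition state to about 55°.

B: What does the energy say?

A: The scale is gas-phase electronic energy, from the starting minimum. The turn crosses a barrier of 13.3 kcal/mol for case A. Each barrier comes from one starting conformer only. The end minus the start of case A comes to 0.7 kcal/mol, and the two count as level.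

B: Now the other drawing, with the pyrrole held through its nitrogen. Around N11-C14 of case B, C18 bears a methyl group, C17 bears an aryl ring, C9 bears a fluorine and C16 bears a hydrogen. The aryl ring on C17 holds a fluorine opposite C13, and a methylene link on the carbon beside C18 leads to a piperazine ring, whose far nitrogen bears a methyl group.

A: At the saddle point C18 of case B faces C16 and C17 faces C9. The twist of one ring against the other of case B is about 65° in the first minimum, 12° at the transition state and about 65° in the second minimum. At the saddle point the dihedral angle C18-N11-C14-C9 of case B comes to -173°.

B: And the contacts on each edge?

A: On the edge where C18 of case B faces C16, the closest contact at the transition state is H12···H16 at 1.87 Å. Where C17 of case B passes C9, the nearest approach is C13···F15 at 2.49 Å.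

B: What do the bond and the angle at the axis do?

A: In the first minimum N11-C14 of case B is 1.42 Å, at the saddle point 1.44 Å, in the second minimum 1.42 Å. The angle C18-N11-C14 of case B is 125° in the first minimum, 123° at the transition state and 124° in the second minimum.

B: And the energy of this one?

A: The turn demands a climb of 24.5 kcal/mol to the saddle point for case B. The end minus the start of case B comes to 0.7 kcal/mol, and the two count as level.

B: Set the two barriers side by side.

A: The barrier of case B is 11.2 kcal/mol higher than that of case A.

B: Read that with the drawings in view.

A: These molecules differ in more than the groups next to the axis.

B: Case A keeps a second phenyl ring and a ring nitrogen with its hydrogen, case B a piperazine arm.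

A: The potential was fitted to ωB97M-V/def2-TZVPD.

B: And the search itself?

A: Each molecule has one located transition state here, and others may exist.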